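`CC[C:3]([O:9][CH2:5][CH:7]=[CH2:2])=[CH2:8]>>CC[C:3](=[O:9])[CH2:8][CH2:2][CH:7]=[CH2:5]`

`CCOC(=O)[C:3]([O:9][CH2:5][CH:7]=[CH2:2])=[CH2:8]>>CCOC(=O)[C:3](=[O:9])[CH2:8][CH2:2][CH:7]=[CH2:5]`

One class holds both reactions shown: taken from left to right as drawn, either one is a Claisen-type [3,3]-sigmatropic rearrangement of an allyl vinyl or allyl aryl ether, sulfide or amine.

Both reactions have the same chain of six labelled atoms, C8, C3, O9, C5, C7 and C2, and the same bond changes along it. On the left-hand side of each stands an ether: O9 links C3 to C5, C3 carries the terminal methylene carbon C8 through a double bond, and C5 belongs to an allyl unit that ends in a double bond between C7 and C2. On the right-hand side of each stands an open-chain ketone with C3 as its carbonyl carbon, O9 as its oxygen, and a terminal double bond between C7 and C5. The right-hand side has one new bond, C8-C2, which forms, and O9-C5 breaks. C3-O9 rises to a double bond. C5-C7 rises to a double bond. C8-C3 drops to a single bond. C7-C2 drops to a single bond. The one group that is changed is the substituent on C3: an ethyl group in the ethyl member, an ethoxycarbonyl group in the ethoxycarbonyl member. On each side it stands on C3, an atom of C3-O9 and of C8-C3, next to O9 and C8, the atoms at one end of the broken bond and of the new one.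

A reaction energy is, for both members, the difference between the reactant and the product, each at its lowest located minimum, left-hand side subtracted from right-hand side; the same structures, those optimised at B3LYP-D3(BJ)/def2-SVP, are used at both levels; lower means further towards the negative; at 1.0 kcal/mol or less apart, two reaction energies are too close to call; what is compared throughout is the electronic reaction energy in the gas phase. The ethyl member has a reaction energy of -19.8 kcal/mol at B3LYP/def2-SVP, the ethoxycarbonyl member one of -15.2 kcal/mol: the ethyl member is lower in reaction energy by 4.6 kcal/mol. At B3LYP-D3(BJ)/def2-SVP, -20.1 kcal/mol is computed as the reaction energy of the ethyl member, -15.1 kcal/mol as that of the ethoxycarbonyl member: a difference of 5.0 kcal/mol, and the ethyl member lies lower. The ethoxycarbonyl member's reaction energy less the ethyl member's equals the energy of an exchange on paper, in which the ethoxycarbonyl member's reaction runs forwards and the ethyl member's backwards. As the level changes, the ethyl member's reaction energy shifts by -0.3 kcal/mol, the ethoxycarbonyl member's by +0.1 kcal/mol; the difference was +4.6 kcal/mol and becomes +5.0 kcal/mol: a change of 0.4 kcal/mol. From 1,517 reactions of this class 1,479 pairs were formed and counted: by size, reaction energies shift by 1.5 kcal/mol in the median and differences change by 0.7 kcal/mol; eight in ten differences change by no more than 1.5 kcal/mol; ranking is possible at B3LYP/def2-SVP for 1,088 pairs: at B3LYP-D3(BJ)/def2-SVP the ranking comes out the same in 931, opposite in 5, too close to call in 152; that count includes this pair. Given a further pair from this class, the difference at B3LYP-D3(BJ)/def2-SVP can be put equal to the one at B3LYP/def2-SVP, a rule that is off by 1.5 kcal/mol or less eight times out of ten; of the 1,088 ranked pairs the ranking survives in 931; for a single reaction energy the median shift is 1.5 kcal/mol, two times the difference's 0.7 kcal/mol or more; what is measured is the change of level, not the error of either level. In this pair the difference changes by 0.4 kcal/mol, within the rule's 1.5 kcal/mol; the ranking is the same both times: the ethyl member lies lower at B3LYP/def2-SVP and at B3LYP-D3(BJ)/def2-SVP.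

How often such an estimate holds was counted on some computed cases of the class; for further cases it may hold less often.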